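`O=[C:5]1[O:6][CH2:8][C@@H:9]1Cl>>O=[C:5]=[O:6].Cl[CH:9]=[CH2:8]`

`O=[C:5]1[O:6][CH2:8][C@H:9]1OC(F)(F)F>>O=[C:5]=[O:6].FC(F)(F)O[CH:9]=[CH2:8]`

Taken from left to right as drawn, each of the two reactions is a loss of carbon dioxide from a beta-lactone ([2+2] cycloreversion to an alkene).

Both the chloro member and the trifluoromethoxy member start from one molecule with a four-membered lactone ring, and both end as two molecules: carbon dioxide and a substituted alkene. On the left-hand side, C5 is the carbonyl carbon of the ring, O6 the ring oxygen, C8 a methylene carbon, and C9 the ring carbon that carries one hydrogen and the substituent. Going to the right-hand side, the ring bonds C9-C5 and C8-O6 break. C5 and O6 end up in carbon dioxide, where O6-C5 rises to a double bond. C8 and C9 end up in the alkene, where C9-C8 rises to a double bond. The one group that changes from one member to the other is the substituent on C9: a chlorine atom in the chloro member, and a trifluoromethoxy group, bound through its oxygen, in the trifluoromethoxy member. The group therefore stands directly on an atom whose bonds change, on both sides: on the ring carbon bonded to C5 on the left-hand side, and on the alkene carbon bonded to C8 on the right-hand side.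

Lower means further towards the negative; at 1.0 kcal/mol or less apart, two reaction energies are too close to call; structures are not part of the comparison: reactants and products are those optimised at B3LYP-D3(BJ)/def2-SVP for both levels; a reaction energy is, for both members, the difference between the separate, relaxed molecules of the two sides, left-hand side subtracted from right-hand side; gas phase and electronic energy are common to the four reaction energies.

At B3LYP-D3(BJ)/def2-SVP the chloro member shows a reaction energy of -14.8 kcal/mol, the trifluoromethoxy member one of -16.7 kcal/mol, so that the trifluoromethoxy member lies 1.9 kcal/mol lower.

At ωB97M-V/def2-TZVP, -14.2 kcal/mol is computed as the reaction energy of the chloro member, -16.4 kcal/mol as that of the trifluoromethoxy member; the difference comes to 2.2 kcal/mol, and the lower value belongs to the trifluoromethoxy member.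

The trifluoromethoxy member's reaction energy less the chloro member's equals the energy of an exchange on paper, in which the trifluoromethoxy member's reaction runs forwards and the chloro member's backwards.

As the level changes, the chloro member's reaction energy shifts by +0.6 kcal/mol, the trifluoromethoxy member's by +0.3 kcal/mol; the difference reads -1.9 kcal/mol at B3LYP-D3(BJ)/def2-SVP and -2.2 kcal/mol at ωB97M-V/def2-TZVP and so changes by 0.3 kcal/mol.

In this class, where 196 pairs of 106 reactions are counted, a pair's difference changes by a median of 0.5 kcal/mol, against 1.2 kcal/mol for a reaction energy alone, both as sizes; in eight pairs out of ten the change is 0.9 kcal/mol or less; a lower member is named at B3LYP-D3(BJ)/def2-SVP in 140 pairs; at ωB97M-V/def2-TZVP that member stays lower in 132, gives way in none, and the call is too close in 8; this pair is one of the pairs counted for the class.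

In the case of one more pair from this class, the difference at ωB97M-V/def2-TZVP can be put equal to the one at B3LYP-D3(BJ)/def2-SVP, a rule that is off by 0.9 kcal/mol or less eight times out of ten; of the 140 ranked pairs the ranking survives in 132; one reaction energy alone shifts by 1.2 kcal/mol in the median, at least double the 0.5 kcal/mol of a difference; what is measured is the change of level, not the error of either level.

Carried over unchanged, this pair's difference would be off by 0.3 kcal/mol, within the 0.9 kcal/mol allowed; and the trifluoromethoxy member keeps the lower reaction energy from B3LYP-D3(BJ)/def2-SVP to ωB97M-V/def2-TZVP.

How often such an estimate holds was counted on some computed cases of the class; for further cases it may hold less often.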